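We start with the groups on the reacting atoms in `CC[N+:3](=[CH2:2])[O-:5].Fc1cc(F)cc([C:1]#[CH:6])c1>>CC[N:3]1[CH2:2][CH:6]=[C:1](c2cc(F)cc(F)c2)[O:5]1`. In the first molecule N3 carries an ethyl group, is double-bonded to the methylene end C2, and is single-bonded to O5; N3 bears the formal positive charge and O5 the formal negative one. In the second molecule the triple bond runs between C1 and C6. C1 carries a phenyl ring with two fluorines, each meta to C1, and C6 carries a hydrogen. O5 has to reach C1 and C2 has to reach C6, so C2-C6 and O5-C1 are the two bonds that form. C2-N3 drops to a single bond, and the triple bond C6-C1 becomes a double bond. The product is a five-membered ring of N3, C2, C6, C1 and O5.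

The step drawn here, read from left to right, is a 1,3-dipolar cycloaddition of a nitrone to an alkyne.

The calculation has the reacting atoms in a ring of five atoms at the saddle point. That saddle point and the minima on both sides were optimised at B3LYP-D3(BJ)/def2-SVP in the gas phase, and every other level is a single point on those geometries. How high is this saddle point above the separated molecules? And how far does that number differ from level to level? We need our convention first: unless something else is named, an energy here is an electronic energy at B3LYP-D3(BJ)/def2-SVP in the gas phase and a barrier is counted from the separated molecules.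

We take the shifts before the barriers, beginning with the two other levels that share the basis set of the geometry's own level. On that basis set, from B3LYP-D3(BJ)/def2-SVP to PBE0-D3(BJ)/def2-SVP//B3LYP-D3(BJ)/def2-SVP the barrier, counted from the separated molecules, falls by 1.4 kcal/mol; both barriers are in electronic energy in the gas phase. Keeping to it, from B3LYP-D3(BJ)/def2-SVP to ωB97X-D/def2-SVP//B3LYP-D3(BJ)/def2-SVP the barrier, counted from the separated molecules, rises by 2.8 kcal/mol; both barriers are in electronic energy in the gas phase. On the other basis set, from B3LYP-D3(BJ)/def2-SVP to M06-2X/def2-TZVP//B3LYP-D3(BJ)/def2-SVP the barrier, counted from the separated molecules, rises by 6.7 kcal/mol; both barriers are in electronic energy in the gas phase. Keeping to that one, from B3LYP-D3(BJ)/def2-SVP to ωB97M-V/def2-TZVP//B3LYP-D3(BJ)/def2-SVP the barrier, counted from the separated molecules, rises by 5.7 kcal/mol; both barriers are in electronic energy in the gas phase.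

So what are the barriers themselves, in the same order? Our starting point is a barrier of 6.1 kcal/mol at B3LYP-D3(BJ)/def2-SVP in the gas phase, in electronic energy, above the separated molecules. Next on the board we write a barrier of 4.7 kcal/mol at PBE0-D3(BJ)/def2-SVP//B3LYP-D3(BJ)/def2-SVP in the gas phase, in electronic energy, above the separated molecules. Then comes a barrier of 8.9 kcal/mol at ωB97X-D/def2-SVP//B3LYP-D3(BJ)/def2-SVP in the gas phase, in electronic energy, above the separated molecules. The other basis set opens with a barrier of 12.8 kcal/mol at M06-2X/def2-TZVP//B3LYP-D3(BJ)/def2-SVP in the gas phase, in electronic energy, above the separated molecules. Our list closes with a barrier of 11.8 kcal/mol at ωB97M-V/def2-TZVP//B3LYP-D3(BJ)/def2-SVP in the gas phase, in electronic energy, above the separated molecules.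

Now the reaction energies, for the same structures and in the same order. We begin with a -51.3 kcal/mol reaction energy at B3LYP-D3(BJ)/def2-SVP in the gas phase, in electronic energy, between the separate, relaxed molecules of the two sides. Beneath it we write a -58.9 kcal/mol reaction energy at PBE0-D3(BJ)/def2-SVP//B3LYP-D3(BJ)/def2-SVP in the gas phase, in electronic energy, between the separate, relaxed molecules of the two sides. Then comes a -56.6 kcal/mol reaction energy at ωB97X-D/def2-SVP//B3LYP-D3(BJ)/def2-SVP in the gas phase, in electronic energy, between the separate, relaxed molecules of the two sides. The next line carries a -49.3 kcal/mol reaction energy at M06-2X/def2-TZVP//B3LYP-D3(BJ)/def2-SVP in the gas phase, in electronic energy, between the separate, relaxed molecules of the two sides. The board ends with a -51.4 kcal/mol reaction energy at ωB97M-V/def2-TZVP//B3LYP-D3(BJ)/def2-SVP in the gas phase, in electronic energy, between the separate, relaxed molecules of the two sides.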